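A student asks: how high is the barrier for `C=[C:3](C(C)N)[CH2:4][C:2](=O)[NH2:7]>>C=[C:3](C(C)N)[NH2:7].O=[C:2]=[CH2:4]`, and what does its transition state look like?

The forecaster pictured a fragmentation of one molecule on seeing these structures. Ketene should leave, and an enamine should stay behind on the remaining skeleton.

Before following that argument, look at what the drawing alone tells you. On the left, N7 is bonded to C2, the carbonyl carbon. C2 is bonded to C4, the methylene group that links the amide to C3. C3 is an alkene carbon: it carries the double bond to a terminal methylene and also the carbon that bears a methyl group and an amino group. On the right, N7 sits on C3, and the alkene and the amine-bearing carbon stay where they were. C2 and C4 leave as ketene, with the oxygen still on C2. So C3-N7 forms, C4-C3 breaks, C2-N7 breaks, and C4-C2 rises to a double bond. At the transition state the atoms C3, C4, C2 and N7 form a ring of four atoms.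

Now the argument itself, one link at a time. The forecaster reasoned that a four-centre passage would be a hard one. It also reasoned that the nitrogen would have to give up the conjugation of its lone pair with the carbonyl. The new attachment at C3 would offer no comparable stabilization until the enamine was complete. Severing a carbon-carbon single bond should add to the cost. The forecaster judged the free ketene and the isolated enamine to be less stable than the conjugated amide, and it concluded that the step would be uphill.

From that came the picture of the transition state. The forecaster expected a structure resembling the products because the step should be uphill. At such a point C4-C3 should be close to broken, and C4-C2 should be largely double. The nitrogen should stand close to its new place on C3. The forecaster pictured that nitrogen bridging both carbons almost symmetrically, and it expected C2-N7 to be stretched well beyond its amide value. The forecaster concluded that the transition state would be late, and it guessed a figure for the barrier.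

Now let us take the calculation, item by item, beginning with the height you asked about. For the energies, what follows is electronic energy at M06-2X/def2-TZVP on geometries from B3LYP-D3(BJ)/def2-SVP in the gas phase wherever nothing else is named, with each barrier counted from the minimum at the reactant end of the path. The climb comes out as a 92.9 kcal/mol barrier in electronic energy above the minimum at the reactant end of the path at M06-2X/def2-TZVP//B3LYP-D3(BJ)/def2-SVP in the gas phase. The blind forecast of 62.0 kcal/mol for the barrier in electronic energy above the minimum at the reactant end of the path at M06-2X/def2-TZVP//B3LYP-D3(BJ)/def2-SVP in the gas phase came out 30.9 kcal/mol too low. For the step as a whole, the calculation has a reaction energy of 35.7 kcal/mol in electronic energy between the minima at the two ends of the path at M06-2X/def2-TZVP//B3LYP-D3(BJ)/def2-SVP in the gas phase.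

Next comes the geometry of the saddle point, bond by bond. The amide bond goes from C2-N7 at 1.36 Å at the reactant end of the path to C2-N7 at 1.55 Å at the transition state. The forecast of 1.90 Å for C2-N7 came out 0.35 Å too long. The new bond ends at C3-N7 at 1.39 Å at the product end of the path, and the saddle point has C3-N7 at 1.60 Å at the transition state. The forecast of 1.98 Å for C3-N7 came out 0.38 Å too long. The carbon-carbon bond that breaks goes from C4-C3 at 1.51 Å at the reactant end of the path to C4-C3 at 1.79 Å at the transition state.

The motion across the saddle point is worth a look too. The optimised structure carries a single imaginary frequency of 512i cm-1. C4-C3 makes up 61% of the stretching of the three forming and breaking bonds in the imaginary mode, while C3-N7 makes up 31% of the stretching of the three forming and breaking bonds in the imaginary mode.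

That leaves your second question, the look of the transition state, and for it we need a measure of how far each bond has come. Here by bond order is meant the Wiberg bond order in the IAO basis, by charge the IAO charge, at B3LYP-D3(BJ)/def2-SVP. The saddle point has a C3-N7 bond order of 0.76 at the transition state, a C2-N7 bond order of 0.79 and a C4-C3 bond order of 0.67. The linkage that ends up in ketene stands at a C4-C2 bond order of 1.10. So C4-C3 is further from broken, and C4-C2 further from double, than the forecaster expected. For the nitrogen, the calculation places -0.49 e on N7 at the reactant end of the path and -0.31 e on N7 at the transition state. For its new partner, the figures are 0.01 e on C3 at the reactant end of the path and 0.15 e on C3 at the transition state.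

Now set those bond orders against where each bond is heading. C3-N7 has covered 66% of the way to its product bond order. Of the two bonds that break, C4-C3 has covered 34% of the way to its product bond order, and C2-N7 has covered 36% of the way to its product bond order. The three forming and breaking bonds have made 45% of their change in bond order on average. The calculation also gives a synchronicity of 0.77 at the transition state. The blind forecast that the transition state would be late does not hold: this is a central transition state.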